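What happens to the atoms in this step, and what margin should I keep on a further step of its kind?

Take the groups at the reacting atoms in the drawing first: `COc1ccc(/[CH:9]=[N+:1](/C)[O-:6])cc1.C[C:2]#[CH:7]>>COc1ccc([C@@H:9]2[N:1](C)[O:6][CH:7]=[C:2]2C)cc1`. As drawn, from left to right, this step is a 1,3-dipolar cycloaddition of a nitrone to an alkyne.

The left-hand partner, `COc1ccc(/[CH:9]=[N+:1](/C)[O-:6])cc1`, has a carbon, C9, that bears one hydrogen and an aryl ring, and that ring carries a methoxy group para to C9. C9 is double-bonded to N1, which bears a methyl group and O6; as drawn, N1 has the positive formal charge and O6 the negative one. The other partner, `[CH:7]#[C:2]C`, is a three-carbon alkyne: C2 bears a methyl group, C7 bears a hydrogen, and a triple bond joins the two.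

On the right stands one molecule, `COc1ccc([C@H:9]2[C:2](C)=[CH:7][O:6][N:1]2C)cc1`, with no formal charges. Two bonds form: C9-C2 and O6-C7. Each new bond joins an end of the nitrone's three-atom unit to an end of the alkyne. The atoms C9, N1, O6, C7 and C2 make a five-membered ring, in which N1 and O6 are neighbours. No bond breaks as drawn. C9-N1 drops to a single bond. C2-C7, a triple bond on the left, is a double bond on the right, and it is the ring's one carbon-carbon double bond. In the product, C9 is a saturated ring carbon with four different groups, namely hydrogen, the aryl ring, N1 and C2, and the drawing fixes its configuration.

Electronic energies in the gas phase are used throughout; the two levels differ in how the energy is computed, not in the structures: the geometries are those of B3LYP-D3(BJ)/def2-SVP; each reaction energy is taken between the separate, relaxed molecules of the two sides. For this step the calculation gives a reaction energy of -41.9 kcal/mol at B3LYP-D3(BJ)/def2-SVP and of -34.5 kcal/mol at B3LYP-D3(BJ)/def2-TZVP: a shift of +7.4 kcal/mol. Within the class, over 416 counted steps, the median shift is +7.6 kcal/mol and eight of ten fall between +6.4 kcal/mol and +8.9 kcal/mol; this step is among those counted and lies inside that span. For a further step of this class, the class's rule gives that step's reaction energy at B3LYP-D3(BJ)/def2-TZVP as the one at B3LYP-D3(BJ)/def2-SVP plus 7.6 kcal/mol, give or take 1.3 kcal/mol, that span's farthest reach from its median; the margin tells how well the one level can stand in for the other in this class, not how accurate either is. Applied to this step, the rule turns -41.9 kcal/mol into -34.3 kcal/mol (plus 7.6 kcal/mol), against -34.5 kcal/mol at B3LYP-D3(BJ)/def2-TZVP; the two values lie 0.2 kcal/mol apart, inside the margin.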